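Exam question: for the step `c1ccc(C/[C:7](=[O+:2]/[O-:1])[CH2:5]c2ccccn2)nc1>>c1ccc(C/[C:7]([O:2][OH:1])=[CH:5]/c2ccccn2)nc1`, follow the path from the reactant end to the product end, and state where the transition state lies and how high the barrier is.

Answer. The reactant end is `c1ccc(C/[C:7](=[O+:2]/[O-:1])[CH2:5]c2ccccn2)nc1`. Its central carbon, C7, is bonded to three atoms: O2, C5 and a methylene carbon. O2 stands double-bonded to C7 and carries the formal positive charge; O1 is bonded to O2 alone and carries the formal negative charge. C5 and the methylene carbon each bear a pyridine ring, attached through the ring carbon next to the nitrogen, so the two arms on C7 are alike as drawn, and the labels pick out one of them. C5 bears two hydrogens, and H5 is the one that moves. The step drawn here, read from left to right, is a 1,4-shift of a hydrogen from the syn alkyl group of a carbonyl oxide to its end oxygen.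

The product end is `c1ccc(C/[C:7]([O:2][OH:1])=[CH:5]/c2ccccn2)nc1`. There O1 carries the former H5 and no formal charge, O2 is formally neutral, and C5 keeps one hydrogen and its pyridine ring. Read against the reactant, the drawing demands two changes at H5: H5-C5 breaks and H5-O1 forms. In the same step C5-C7 rises to a double bond and C7-O2 drops to a single bond. The oxygen-oxygen bond is drawn single on both sides, and the second methylene carbon and its ring are drawn alike on both sides.

To follow this with numbers, the terms must be fixed. Barriers are counted from the minimum at the reactant end of the path; unless something else is named they are given in electronic energy, in the gas phase, at B3LYP-D3(BJ)/def2-SVP. By bond order is meant the Wiberg bond order in the IAO basis, by charge the IAO charge.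

Along the path the atoms to read are H5, its old partner C5 and its new partner O1. 6% into the stretch of the path in which the bonds change, the electronic energy at B3LYP-D3(BJ)/def2-SVP in the gas phase stands at 6.8 kcal/mol above the minimum at the reactant end of the path; H5-O1 is 1.95 Å long (bond order 0.06), H5-C5 is 1.12 Å long (0.83).

Where on the path does the transition state lie? The transition state comes at 40% of the stretch of the path in which the bonds change. How high does it stand? The climb to it comes to a barrier of 18.2 kcal/mol in electronic energy above the minimum at the reactant end of the path at B3LYP-D3(BJ)/def2-SVP in the gas phase. Beside it stands a barrier of 18.4 kcal/mol in electronic energy above the minimum at the reactant end of the path at ωB97M-V/def2-TZVP//B3LYP-D3(BJ)/def2-SVP in the gas phase.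

How much of the change in bond order has happened there? The two forming and breaking bonds have made 46% of their change in bond order at the transition state, on average: by that measure (under 40% early, over 60% late) it is central; where it lies on the way, in per cent of the stretch, is another measure. What lengths do H5-O1 and H5-C5 have at that saddle point? 40% into the stretch of the path in which the bonds change, the electronic energy at B3LYP-D3(BJ)/def2-SVP in the gas phase stands at 18.2 kcal/mol above the minimum at the reactant end of the path; H5-O1 is 1.35 Å long (bond order 0.39), H5-C5 is 1.36 Å long (0.47). The path has a single stage.

Then read H5-O1 and H5-C5 once more. 91% into the stretch of the path in which the bonds change, the electronic energy at B3LYP-D3(BJ)/def2-SVP in the gas phase stands at 0.7 kcal/mol below the minimum at the reactant end of the path; H5-O1 is 0.99 Å long (bond order 0.79), H5-C5 is 1.99 Å long (0.06). At 91% of that stretch the path is not yet at its end: the energy there lies 14.0 kcal/mol above the minimum at the product end of the path. The step has a reaction energy in electronic energy between the minima at the two ends of the path at B3LYP-D3(BJ)/def2-SVP in the gas phase that comes to -14.7 kcal/mol.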